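In `Cc1cc([Si](C)(C)C)c[n:3][c:2]1[N:5]=[N+:7]=[N-:4]>>Cc1cc([Si](C)(C)C)c[n:3]2[c:2]1[n:5][n:7][n:4]2` the bond that has to be made is N3-N4, and no bond is drawn as breaking. The step drawn here, read from left to right, is an azide-tetrazole ring closure.

Start with the drawing on the left. The six-membered ring holds the nitrogen N3, and the carbon next to it, C2, carries the chain N5, N7, N4. A methyl group stands on the ring carbon beside C2, and a trimethylsilyl group stands further round the ring. N4 is the end of the chain and carries a formal negative charge, while N7 carries a formal positive charge. To close, N4 has to bond to the ring nitrogen N3, and the chain becomes part of a new ring. C2-N5 is drawn single on the left and gains double-bond character in the same step. The product has a five-membered ring fused to the six-membered one, and its drawing shows no formal charges.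

As a synthetic chemist, I now have three questions. How high is the barrier to making N3-N4? How far does that figure shift from one level to another? Where does the closed ring lie relative to the open azide?

The saddle point and the minima on both sides were optimised at B3LYP-D3(BJ)/def2-SVP in the gas phase. The other two levels, B3LYP/def2-SVP and M06-2X/6-311+G(d,p), are single points on those structures. Before any figure comes one convention: unless something else is named, an energy here is an electronic energy at B3LYP-D3(BJ)/def2-SVP in the gas phase and a barrier is counted from the reactant at its lowest located minimum.

I take the shifts first. Start with the level that shares its basis set with the level of the structures: in electronic energy in the gas phase, the change from B3LYP-D3(BJ)/def2-SVP to B3LYP/def2-SVP//B3LYP-D3(BJ)/def2-SVP moves the barrier, counted from the reactant at its lowest located minimum, by 0.7 kcal/mol: the two values count as about the same. Next comes the level that differs in both functional and basis set, and here in electronic energy in the gas phase, the change from B3LYP-D3(BJ)/def2-SVP to M06-2X/6-311+G(d,p)//B3LYP-D3(BJ)/def2-SVP raises the barrier, counted from the reactant at its lowest located minimum, by 2.3 kcal/mol.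

What I want to carry away is the height itself. Keeping the structures of the saddle point and of the minima on both sides as B3LYP-D3(BJ)/def2-SVP gave them, the barrier in electronic energy above the reactant at its lowest located minimum in the gas phase is 19.0 kcal/mol at B3LYP-D3(BJ)/def2-SVP, 19.7 kcal/mol at B3LYP/def2-SVP and 21.3 kcal/mol at M06-2X/6-311+G(d,p).

That leaves the balance between the open azide and the closed ring. For the level of the structures, the calculation sets a reaction energy of -1.0 kcal/mol at B3LYP-D3(BJ)/def2-SVP in the gas phase, in electronic energy, between the reactant and the product, each at its lowest located minimum. Beside it stands a reaction energy of -0.4 kcal/mol at B3LYP/def2-SVP//B3LYP-D3(BJ)/def2-SVP in the gas phase, in electronic energy, between the reactant and the product, each at its lowest located minimum. The last entry for this step is a reaction energy of -4.9 kcal/mol at M06-2X/6-311+G(d,p)//B3LYP-D3(BJ)/def2-SVP in the gas phase, in electronic energy, between the reactant and the product, each at its lowest located minimum.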